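Three bonds are at stake in `C[C:5]1=[CH:9][CH2:4][CH:6]=[C:2](c2cccc(F)c2)[CH2:1]1>>C[c:5]1[cH:9][cH:4][cH:6][c:2](-c2cccc(F)c2)[cH:1]1.[H][H]`: H4-H1 forms, while H4-C4 and C1-H1 break. As drawn, from left to right, this step is a loss of dihydrogen from a cyclohexa-1,4-diene to an arene. The six-membered ring carries the methyl group on C5 and the fluorophenyl group on C2, and the two hydrogens leave from C4 and C1, with two ring atoms between these carbons on either side. C9-C5 and C2-C6 are drawn double in the reactant, and in the arene C4-C9 and C1-C2 gain double-bond character. The saddle point and the minima on both sides were optimised at B3LYP-D3(BJ)/def2-SVP, and every other level is a single point on those geometries. How high does the barrier stand on this path? What does each other level give for this same saddle point, and what reaction energy goes with each?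

The level is B3LYP-D3(BJ)/def2-SVP in the gas phase and the energies are given in electronic energy, unless something else is named; a barrier is counted from the reactant at its lowest located minimum. The starting value is a barrier of 46.3 kcal/mol in electronic energy above the reactant at its lowest located minimum at B3LYP-D3(BJ)/def2-SVP in the gas phase. Take the dispersion term away and the calculation returns a barrier of 48.6 kcal/mol in electronic energy above the reactant at its lowest located minimum at B3LYP/def2-SVP//B3LYP-D3(BJ)/def2-SVP in the gas phase. A change of basis set comes next, with a barrier of 48.8 kcal/mol in electronic energy above the reactant at its lowest located minimum at B3LYP-D3(BJ)/6-31G(d)//B3LYP-D3(BJ)/def2-SVP in the gas phase. The next functional, on the original basis set, brings a barrier of 46.5 kcal/mol in electronic energy above the reactant at its lowest located minimum at PBE0-D3(BJ)/def2-SVP//B3LYP-D3(BJ)/def2-SVP in the gas phase. A third functional on that basis set shows a barrier of 51.3 kcal/mol in electronic energy above the reactant at its lowest located minimum at ωB97X-D/def2-SVP//B3LYP-D3(BJ)/def2-SVP in the gas phase. The same functional on the remaining basis set shows a barrier of 51.5 kcal/mol in electronic energy above the reactant at its lowest located minimum at ωB97X-D/def2-TZVP//B3LYP-D3(BJ)/def2-SVP in the gas phase.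

Now the reaction energies, in the same sequence. The sequence opens with a reaction energy in electronic energy between the separate, relaxed molecules of the two sides at B3LYP-D3(BJ)/def2-SVP in the gas phase that comes to -0.3 kcal/mol. With the dispersion term taken away comes a reaction energy in electronic energy between the separate, relaxed molecules of the two sides at B3LYP/def2-SVP//B3LYP-D3(BJ)/def2-SVP in the gas phase that comes to -1.6 kcal/mol. The change of basis set brings a reaction energy in electronic energy between the separate, relaxed molecules of the two sides at B3LYP-D3(BJ)/6-31G(d)//B3LYP-D3(BJ)/def2-SVP in the gas phase that comes to -0.8 kcal/mol. For the next functional there is a reaction energy in electronic energy between the separate, relaxed molecules of the two sides at PBE0-D3(BJ)/def2-SVP//B3LYP-D3(BJ)/def2-SVP in the gas phase that comes to 4.4 kcal/mol. The third functional has a reaction energy in electronic energy between the separate, relaxed molecules of the two sides at ωB97X-D/def2-SVP//B3LYP-D3(BJ)/def2-SVP in the gas phase that comes to 4.2 kcal/mol, and on the remaining basis set it has a reaction energy in electronic energy between the separate, relaxed molecules of the two sides at ωB97X-D/def2-TZVP//B3LYP-D3(BJ)/def2-SVP in the gas phase that comes to 2.4 kcal/mol.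

How far does each barrier stand from the one at the geometry's own level? At B3LYP-D3(BJ)/def2-SVP, in electronic energy, the D3(BJ) dispersion term lowers the barrier, counted from the reactant at its lowest located minimum, by 2.3 kcal/mol. For the change of basis set, set against B3LYP-D3(BJ)/def2-SVP, B3LYP-D3(BJ)/6-31G(d)//B3LYP-D3(BJ)/def2-SVP raises the barrier, counted from the reactant at its lowest located minimum, by 2.5 kcal/mol, both in electronic energy in the gas phase. For the next functional, set against B3LYP-D3(BJ)/def2-SVP, PBE0-D3(BJ)/def2-SVP//B3LYP-D3(BJ)/def2-SVP moves the barrier, counted from the reactant at its lowest located minimum, by 0.2 kcal/mol, which counts as about the same, both in electronic energy in the gas phase. For the third functional, set against B3LYP-D3(BJ)/def2-SVP, ωB97X-D/def2-SVP//B3LYP-D3(BJ)/def2-SVP raises the barrier, counted from the reactant at its lowest located minimum, by 5.0 kcal/mol, both in electronic energy in the gas phase. On the remaining basis set, set against B3LYP-D3(BJ)/def2-SVP, ωB97X-D/def2-TZVP//B3LYP-D3(BJ)/def2-SVP raises the barrier, counted from the reactant at its lowest located minimum, by 5.2 kcal/mol, both in electronic energy in the gas phase.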